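In `[CH:9]1=[CH:1]C[C@H:5](c2ccco2)[CH:8]=[CH:2]1` a furyl ring sits on C5, the saturated ring carbon that also carries H5. C5 is joined to C8, and the chain C8, C2, C9, C1 holds the two double bonds of the cyclohexadiene as drawn. In the product `[CH:2]1=[CH:9][CH2:1]C[C:5](c2ccco2)=[CH:8]1` the hydrogen stands on C1. H5-C5 breaks and H5-C1 forms. C5-C8 rises to a double bond, and C2-C9 rises to a double bond. C8-C2 drops to a single bond, and C9-C1 drops to a single bond. The furyl-bearing carbon thus ends as one terminus of the new diene.

The forecaster reasoned that the ring already keeps the migrating hydrogen and the diene in the arrangement needed for the shift, so that no conformational cost would be paid. It expected a demanding climb all the same, since one bond to hydrogen would be partly broken while the new one was only partly made. The forecaster thought that the furyl group would stabilise the carbon giving up its hydrogen and would bring the barrier somewhat under that of an unsubstituted ring. For the reaction energy, the forecaster argued that conjugation of the furyl ring with the new diene should place the product below the reactant.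

A convention comes before any energy: what follows is electronic energy at ωB97M-V/def2-TZVP on geometries from B3LYP-D3(BJ)/def2-SVP in the gas phase wherever nothing else is named, with each barrier counted from the reactant at its lowest located minimum. For the hydrogen shift the calculation gives a barrier in electronic energy above the reactant at its lowest located minimum at ωB97M-V/def2-TZVP//B3LYP-D3(BJ)/def2-SVP in the gas phase that comes to 41.8 kcal/mol. On the height of the saddle point, the blind forecast of 36.0 kcal/mol for the barrier in electronic energy above the reactant at its lowest located minimum at ωB97M-V/def2-TZVP//B3LYP-D3(BJ)/def2-SVP in the gas phase was 5.8 kcal/mol too low. Between reactant and product the computed balance is a -5.1 kcal/mol reaction energy in electronic energy between the separate, relaxed molecules of the two sides at ωB97M-V/def2-TZVP//B3LYP-D3(BJ)/def2-SVP in the gas phase. The blind forecast of -4.0 kcal/mol for the reaction energy in electronic energy between the separate, relaxed molecules of the two sides at ωB97M-V/def2-TZVP//B3LYP-D3(BJ)/def2-SVP in the gas phase was 1.1 kcal/mol too high, which counts as a hit.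

The same saddle point carries other values at other levels: with the saddle point and the minima on both sides kept as optimised at B3LYP-D3(BJ)/def2-SVP, the barrier in electronic energy above the reactant at its lowest located minimum in the gas phase comes to 38.3 kcal/mol at B3LYP-D3(BJ)/def2-SVP, 36.6 kcal/mol at PBE0-D3(BJ)/def2-SVP, 41.3 kcal/mol at ωB97X-D/def2-SVP, 42.0 kcal/mol at ωB97X-D/def2-TZVP and 41.8 kcal/mol at ωB97M-V/def2-TZVP. Taking the geometry's own level as reference, set against B3LYP-D3(BJ)/def2-SVP, PBE0-D3(BJ)/def2-SVP//B3LYP-D3(BJ)/def2-SVP lowers the barrier, counted from the reactant at its lowest located minimum, by 1.7 kcal/mol, both in electronic energy in the gas phase. In the opposite direction, set against B3LYP-D3(BJ)/def2-SVP, ωB97X-D/def2-SVP//B3LYP-D3(BJ)/def2-SVP raises the barrier, counted from the reactant at its lowest located minimum, by 3.0 kcal/mol, both in electronic energy in the gas phase. With the triple-zeta basis, set against B3LYP-D3(BJ)/def2-SVP, ωB97X-D/def2-TZVP//B3LYP-D3(BJ)/def2-SVP raises the barrier, counted from the reactant at its lowest located minimum, by 3.7 kcal/mol, both in electronic energy in the gas phase.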